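The groups at the reacting atoms can be read from the reactant, `O=[C:7]1[O:3][CH2:9][C@H:1]1Cl`. C1 carries a chlorine and one hydrogen and is a stereocentre as drawn; C9 is a methylene carbon with two hydrogens; C7 is the carbonyl carbon of the lactone, with its exocyclic oxygen; and O3 is the ring oxygen, joined to C7 on one side and to C9 on the other. With these labels, the whole step is `O=[C:7]1[O:3][CH2:9][C@H:1]1Cl>>O=[C:7]=[CH:1]Cl.[O:3]=[CH2:9]`. As drawn, from left to right, this step is a [2+2] cycloreversion of a beta-lactone to a ketene and a carbonyl compound.

The ring of the reactant has four members, in the sequence C1, C7, O3, C9. C1 is bonded to both carbons of the ring, so the chlorine stands next to the carbonyl carbon on one side and next to the methylene carbon on the other. Two of the four ring bonds break: C1-C9 and O3-C7. These two bonds share no atom, so the ring separates into two fragments, one holding C1 and C7, the other holding O3 and C9. Each fragment is held by a former ring bond: C1-C7 rises to a double bond, and C9-O3 rises to a double bond. The first fragment is `O=[C:7]=[CH:1]Cl`, in which C7 has two double bonds, one to its oxygen and one to C1, while C1 bears the hydrogen and the chlorine and is no longer a stereocentre. The second fragment is `[CH2:9]=[O:3]`, with O3 doubly bonded to C9, which bears its two hydrogens.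

Both barriers are electronic energies in the gas phase, counted from the reactant at its lowest located minimum, on geometries from B3LYP-D3(BJ)/def2-SVP. At B3LYP/def2-SVP this step's barrier is 54.2 kcal/mol, at B3LYP-D3(BJ)/def2-SVP 53.9 kcal/mol: a move by -0.3 kcal/mol. That move has a median of -0.6 kcal/mol in its class (164 steps computed alike) and runs from -1.1 kcal/mol to 0.0 kcal/mol in eight of ten: this step lies inside that span. What to allow for on a next step of this class computed alike: 0.6 kcal/mol around the barrier at B3LYP/def2-SVP with the class's median added, as in eight of ten or more of these steps. For this step too the sum came within the allowance: 53.6 kcal/mol, 0.3 kcal/mol from its barrier at B3LYP-D3(BJ)/def2-SVP; taken as it is, the barrier at B3LYP/def2-SVP misses that at B3LYP-D3(BJ)/def2-SVP by 0.3 kcal/mol; this step is itself among the 164 steps counted.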